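`CC[CH:4]=[N+:5]=[N-:8].C[C:7]#[C:1]CC#N`

Two new bonds have to be made, C4-C7 and N8-C1, and no bond has to be broken outright. Written out with its labels, the reaction is `CC[CH:4]=[N+:5]=[N-:8].C[C:7]#[C:1]CC#N>>CC[C@H:4]1[N:5]=[N:8][C:1](CC#N)=[C:7]1C`. As drawn, from left to right, this step is a 1,3-dipolar cycloaddition of a diazo compound to an alkyne.

C4 is the carbon of the diazo group and bears a hydrogen and an ethyl group. N5 is the central nitrogen, with the formal positive charge, and N8 is the terminal nitrogen, with the formal negative charge. In the alkyne, C7 bears a methyl group and C1 a cyanomethyl group. Both partners are open chains. The product ring has five atoms, which run C4, N5, N8, C1, C7 and back to C4. The ethyl group on C4 and the methyl group on C7 stand on neighbouring ring atoms, and the cyanomethyl group stands on C1, next to N8. C4 is a stereocentre in the product, drawn with one configuration. C4-N5 drops to a single bond, and C7-C1, drawn triple on the left, is drawn double on the right. N5-N8 is drawn double on both sides, and the formal charges on N5 and N8 are gone.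

Two atom pairs are the ones to watch along the path, C4 with C7 and N8 with C1. Each pair has to end up bonded. The level is B3LYP-D3(BJ)/def2-SVP in the gas phase, the energies are given in electronic energy and a barrier is counted from the complex of the two partners, unless something else is named. Throughout, the charges are IAO charges and the bond orders are of Wiberg's kind, in the IAO basis. How far apart do these pairs stand at the opening of the stretch in which the bonds change? The point at 2% of the stretch of the path in which the bonds change has an electronic energy at B3LYP-D3(BJ)/def2-SVP in the gas phase of 10.2 kcal/mol above the complex of the two partners, with 2.66 Å for C4-C7 (bond order 0.06), 2.62 Å for N8-C1 (0.05).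

Which place on the path belongs to the transition state? 31% of the stretch of the path in which the bonds change lies before the transition state.

How high does that transition state stand? The calculation finds a barrier of 16.5 kcal/mol in electronic energy above the complex of the two partners at B3LYP-D3(BJ)/def2-SVP in the gas phase. Beside it stands a barrier of 18.2 kcal/mol in electronic energy above the complex of the two partners at ωB97M-V/def2-TZVP//B3LYP-D3(BJ)/def2-SVP in the gas phase.

How far has the bond order changed at that transition state? At the transition state the two forming bonds stand, on average, at 25% of their change in bond order; under 40% counts as early and over 60% as late, so it is early; the per cent of the stretch measures something else, the place on the way. The path runs in one stage.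

What do C4-C7 and N8-C1 look like near the close of that stretch? The point at 99% of the stretch of the path in which the bonds change has an electronic energy at B3LYP-D3(BJ)/def2-SVP in the gas phase of 38.7 kcal/mol below the complex of the two partners, with 1.56 Å for C4-C7 (bond order 0.97), 1.55 Å for N8-C1 (1.00). The point at 99% of that stretch is not the path's end: its energy stands 13.5 kcal/mol above the minimum at the product end of the path. The whole step has a reaction energy that comes to -52.2 kcal/mol in electronic energy between the minima at the two ends of the path at B3LYP-D3(BJ)/def2-SVP in the gas phase.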